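Of the two new bonds in this product, which one changes first along the path? Here is the step as drawn: `c1ccc([N-:4][N+:2]#[CH:5])cc1.Clc1cccc([C:3]#[N:6])c1>>Clc1cccc(-[c:3]2[n:4](-c3ccccc3)[n:2][cH:5][n:6]2)c1`. As drawn, from left to right, this step is a 1,3-dipolar cycloaddition of a nitrile imine to a cyano group. Partner A is `[CH:5]#[N+:2][N-:4]c1ccccc1`, which bears N2, N4 and C5, and partner B is `[N:6]#[C:3]c1cccc(Cl)c1`, which bears C3 and N6.

Start with what you can read off the drawing. In partner A, N4 carries the phenyl ring and a formal negative charge, and it is bonded to N2, which carries a formal positive charge. N2 is bonded in turn to C5, the carbon with one hydrogen. In partner B, C3 carries the chlorinated benzene ring and is triply bonded to N6. What has to happen? Two bonds form, C5-N6 and N4-C3, and no drawn bond breaks. The product contains a ring of five atoms. Its two aryl groups stand on neighbouring ring atoms, N4 and C3.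

So you have some open questions. Do the two new bonds grow in step? What does it cost to bend each partner into shape? Which HOMO lies closer to the other partner's LUMO? Take that last one now: the gap from the HOMO of partner B to the LUMO of partner A at B3LYP-D3(BJ)/def2-SVP, 5.9 eV, is larger than the gap from the HOMO of partner A to the LUMO of partner B at B3LYP-D3(BJ)/def2-SVP, 4.0 eV.

Next, go to the transition state, where the reacting atoms form a ring of five atoms. How long are the forming bonds there? The optimised structure has 2.06 Å for C5-N6 and 2.41 Å for N4-C3 at the transition state. To follow their progress, you need a definition: by bond order is meant the Wiberg bond order in the IAO basis, by charge the IAO charge, at B3LYP-D3(BJ)/def2-SVP. How far has each bond come? C5-N6 has covered 24% of the way to its product bond order at the transition state, and N4-C3 has covered 13% of the way to its product bond order. And the bonds already in place? Partner A shows a C5-N2 bond order of 2.13 and an N2-N4 bond order of 1.36, and partner B shows an N6-C3 bond order of 2.59.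

Now you can answer the opening question: along the path C5-N6 changes before N4-C3. Where does this point lie between the two ends? The transition state is early, and the path has a single stage.

Energies come next, and they need a convention: unless something else is named, barriers are counted from the complex of the two partners and given in electronic energy, in the gas phase, at ωB97M-V/def2-TZVP//B3LYP-D3(BJ)/def2-SVP. What does the bending cost, and what comes back? In the calculation, the 15.1 kcal/mol of electronic energy to distort partner A, the 2.3 kcal/mol of electronic energy to distort partner B and the electronic interaction energy of -14.3 kcal/mol between them add up to the barrier of 3.1 kcal/mol in electronic energy above the separated molecules at B3LYP-D3(BJ)/def2-SVP in the gas phase.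

How high is the climb from the complex? The calculation gives a barrier that comes to 16.3 kcal/mol above the complex of the two partners, in electronic energy at ωB97M-V/def2-TZVP//B3LYP-D3(BJ)/def2-SVP in the gas phase.

And where does the step end? The path closes with a reaction energy of -74.4 kcal/mol between the minima at the two ends of the path, in electronic energy at ωB97M-V/def2-TZVP//B3LYP-D3(BJ)/def2-SVP in the gas phase.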